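Which bonds have to be made and broken in the step `C[CH:8]=[CH2:1].N#Cc1ccc([C:10](=[O:4])[O:2][OH:6])cc1>>C[C@@H:8]1[CH2:1][O:6]1.N#Cc1ccc([C:10]([OH:4])=[O:2])cc1`, and what is each molecule on its two sides?

As drawn, from left to right, this step is an epoxidation of an alkene by a peracid (the Prilezhaev reaction).

Three bonds have to form: C1-O6, C8-O6 and H6-O4. Two have to break: O6-H6 and O6-O2. Two molecules stand on the left. Propene, `[CH2:1]=[CH:8]C`, is the alkene, and its double bond joins C8 to C1. C8 carries the methyl group and one hydrogen, while C1 is a methylene end with two hydrogens. The other molecule is the peracid `N#Cc1ccc([C:10](=[O:4])[O:2][OH:6])cc1`. Its benzene ring carries a cyano group and, in the para position to that group, C10. C10 has a double bond to O4 and a single bond to O2; O2 is bonded to O6, and O6 holds H6.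

Two molecules stand on the right as well. The epoxide `C[C@@H:8]1[CH2:1][O:6]1` has a three-membered ring of two carbons and one oxygen. O6 is the ring oxygen: it passes from O2 to C1 and C8, and C1-C8 drops to a single bond. C8 is drawn with a defined configuration in the epoxide. The second product, `N#Cc1ccc([C:10](=[O:2])[OH:4])cc1`, is the carboxylic acid with the same cyano-substituted benzene ring. H6 passes from O6 to O4, and O4 is now the hydroxyl oxygen of the acid. C10-O4 drops to a single bond. O2-C10 rises to a double bond, and O2 is now the carbonyl oxygen of the acid.

By reaction energy is meant the difference between the separate, relaxed molecules of the two sides; the geometries come from B3LYP-D3(BJ)/def2-SVP and stay the same at both levels; all energies are electronic energies in the gas phase.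

This step's reaction energy is -49.4 kcal/mol at B3LYP-D3(BJ)/def2-SVP and -47.0 kcal/mol at B3LYP-D3(BJ)/def2-TZVP, a shift of +2.4 kcal/mol.

Among the 503 steps counted for this class, the median shift is +2.8 kcal/mol and eight of ten fall between +2.3 kcal/mol and +3.4 kcal/mol; this step, one of those counted, lies inside that span.

Given a further step of the class, the reaction energy at B3LYP-D3(BJ)/def2-TZVP is estimated as the one at B3LYP-D3(BJ)/def2-SVP plus 2.8 kcal/mol, with a margin of 0.6 kcal/mol, that span's farthest reach from its median; the margin is on the shift between the two levels alone, not on how accurate either level is.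

On this step: -49.4 kcal/mol plus 2.8 kcal/mol gives -46.6 kcal/mol, where B3LYP-D3(BJ)/def2-TZVP gives -47.0 kcal/mol; the two values lie 0.4 kcal/mol apart, inside the margin.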